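`n1c2c(ncn2[C@H]2C[C@@](CO)([C:5]#[CH:7])[C@@H](C2)O)c([nH]c1N)=O.[N-:8]=[N+:2]=[N:4]C1CCCCC1`

The bonds to be made are C7-N4 and C5-N8, and none has to be broken outright, in the reaction `n1c2c(ncn2[C@H]2C[C@@](CO)([C:5]#[CH:7])[C@@H](C2)O)c([nH]c1N)=O.[N-:8]=[N+:2]=[N:4]C1CCCCC1>>Nc1nc2n([C@@H]3C[C@@H](O)[C@@](C3)([c:5]3[cH:7][n:4]([n:2][n:8]3)C3CCCCC3)CO)cnc2c([nH]1)=O`. In kind, the step is a cycloaddition of an azide to a terminal alkyne that gives the 1,4-triazole. In the substrate, C7 carries a hydrogen and is triply bonded to C5, and C5 sits on a quaternary carbon of a cyclopentane ring. That ring carbon also bears a hydroxymethyl group and stands next to the ring carbon with the hydroxyl group; a further ring carbon bears the guanine base through a ring nitrogen. In the azide, N4 bears the cyclohexyl ring, N2 is the central nitrogen with a formal positive charge, and N8 is the terminal nitrogen with a formal negative charge. In the product these atoms make up the triazole ring, with the cyclohexyl group on N4 and the hydrogen on C7. The new ring runs through C5, C7, N4, N2 and N8, with N2 bonded to N4 and N8.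

How long are the two new bonds at the transition state, and does one stand out from the other in length? And how long are they in the product? The origin of both geometries and energies is the neural network potential OrbMol v2. The potential was trained to match ωB97M-V with def2-TZVPD. A small network taught on similar steps at the potential's target DFT level corrected geometries and energies alike.

C7-N4 at the saddle point, 2.13 Å, and C5-N8, 2.15 Å, are about the same. The product has C7-N4 at 1.35 Å at the product end and C5-N8 at 1.36 Å at the product end.

Now the energy. Barriers count from the partners' complex, as gas-phase electronic energy. How high is the saddle point? The calculation gives a barrier that comes to 25.4 kcal/mol. And where does the step come to rest? The balance of the step is a reaction energy of -73.4 kcal/mol, from start to end of the path. The start is one located arrangement of the partners, in one conformer, which need not be the lowest. A hydrogen bond that is not drawn joins a hydroxyl hydrogen to N8 at the end.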